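`C[c:1]1[c:9](O)o[cH:3][cH:6]1`

Question: what does a hydroxy group on C6 in place of hydrogen do to the ring closure between C9 and C3 of this hydroxyfuran?

The single change is the group on C6. The hydrogen member starts from `C[c:1]1[c:9](O)o[cH:3][cH:6]1`, the hydroxy member from `C[c:1]1[c:9](O)o[cH:3][c:6]1O`. Everything else is the same in the two drawings: a five-membered ring with one oxygen atom, a methyl group on C1 and a hydroxy group on C9.

The step itself is read off the hydrogen member's reaction, `C[c:1]1[c:9](O)o[cH:3][cH:6]1>>C[C:1]1=[CH:6][CH:3]2O[C:9]21O`, and the hydroxy member's, `C[c:1]1[c:9](O)o[cH:3][c:6]1O>>C[C:1]1=[C:6](O)[CH:3]2O[C:9]21O`. C9 and C3 are the two carbon atoms on either side of the ring oxygen. The bond C9-C3 forms across the ring, and the oxygen atom then bridges the two atoms of that new bond in a three-membered ring. The four carbon atoms C1, C6, C3 and C9 are left as a four-membered ring. In the products, `C[C:1]1=[CH:6][CH:3]2O[C:9]12O` and `C[C:1]1=[C:6](O)[CH:3]2O[C:9]12O`, the double bond lies between C1 and C6.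

Where does the varied group sit relative to all this? C6 takes no part in the new bond. It is the direct neighbour of C3, one end of that bond, and it is one end of the double bond drawn in the product. The varied group thus stands next to a bond-forming atom and on an atom whose own ring bonds are redrawn.

Three things are open. How high is the barrier of each member? Does the transition state differ between them along C9-C3? Where does each step end?

For the energies a convention is needed: energies are given in electronic energy at ωB97M-V/def2-TZVP//B3LYP-D3(BJ)/def2-SVP in the gas phase, unless something else is named, and a barrier is counted from the minimum at the reactant end of the path. On the barrier, the calculation finds that from the hydrogen member to the hydroxy member the barrier in electronic energy above the minimum at the reactant end of the path at ωB97M-V/def2-TZVP//B3LYP-D3(BJ)/def2-SVP in the gas phase goes down by 10.1 kcal/mol, from 91.1 kcal/mol to 81.0 kcal/mol.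

Next comes the transition state, and here the only bond to ask about is the new one. For the wording that follows, bond orders are Wiberg bond orders in the IAO basis, at B3LYP-D3(BJ)/def2-SVP. Set side by side, the two members are about the same in the C9-C3 distance and the share of its change in bond order that C9-C3 has made, all at the transition state.

The end of the step is the remaining point: in the computed energies, the reaction energy in electronic energy between the minima at the two ends of the path at ωB97M-V/def2-TZVP//B3LYP-D3(BJ)/def2-SVP in the gas phase for the hydrogen member, 61.3 kcal/mol, is higher than that for the hydroxy member, 56.0 kcal/mol.

The barriers can also be taken at the level of the geometries. There the hydrogen member has a barrier of 94.0 kcal/mol in electronic energy above the minimum at the reactant end of the path at B3LYP-D3(BJ)/def2-SVP in the gas phase for the hydrogen member. The hydroxy member has a barrier of 83.6 kcal/mol in electronic energy above the minimum at the reactant end of the path at B3LYP-D3(BJ)/def2-SVP in the gas phase for the hydroxy member.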